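In `CO/C=[C:3](/N)[CH2:9][NH2:6]>>[NH2+:6]=[CH-:9].CO/C=[CH:3]/N`, C3 bears an amino group and stands in a carbon-carbon double bond whose other carbon carries a methoxy group, and the carbon next to it, C9, is a methylene carbon carrying the amino group of N6. What changes in this step is this: a carbon-hydrogen bond forms, a carbon-carbon bond breaks, a carbon-hydrogen bond breaks and a carbon-nitrogen single bond becomes a double bond; the class of this step holds steps that start from one molecule, taken from two public data sets and computed anew, that share one pattern of such changes with it. Of a structure only the changing bonds, and which of them have an atom in common, decide on membership; 10 non-hydrogen atoms is the largest member's size. One open-chain molecule splits into two. In the reactant C3 has no hydrogen: its partners are its amino nitrogen, the methoxy-bearing carbon and C9. C9 holds two hydrogens, one of them H9, and is joined to N6 by a single bond. C9-C3 breaks, and that single bond is the one link between the two product molecules. C9-H9 breaks as well, and C3-H9 forms in the same step, with H9 taking the place on C3 that C9 held. C9-N6 rises to a double bond. At the saddle point three of the four named atoms form a ring, and the other labelled atom lies outside it. In the product that holds C9 and N6, C9 bears one hydrogen and a formal negative charge, and N6 bears two hydrogens and a formal positive charge. Both barriers count from the minimum at the reactant end of the path, at B3LYP-D3(BJ)/def2-SVP in the gas phase, with geometries and harmonic frequencies of that level; in this class one molecule passes through the saddle point. The energy that vibrations keep at absolute zero, the zero-point energy, differs between starting point and saddle point: that difference is added to the electronic barrier. For this step the calculation gives 77.8 kcal/mol in electronic energy and 72.5 kcal/mol with zero-point energy: its correction is -5.3 kcal/mol. Counted over 89 of the class's steps, the correction has a median of -5.0 kcal/mol; the middle four fifths reach from -5.6 kcal/mol to -4.2 kcal/mol; the step told here lies inside that range. With only the electronic barrier of a further step in hand: take off 5.0 kcal/mol, keep 0.8 kcal/mol as margin; at least four of five counted steps lay inside. Tried on this step: 77.8 kcal/mol with 5.0 kcal/mol taken off comes to 72.8 kcal/mol; the calculation gives 72.5 kcal/mol: 0.3 kcal/mol off, inside the margin.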